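Which bonds have to be made and which broken between the labelled atoms of `C[C:6](=[O:1])[CH:4]=[C:2]=[O:9].C[C:5](CC(F)(F)F)=[O:10]>>C[C:6]1=[CH:4][C:2](=[O:9])[O:10][C@:5](C)(CC(F)(F)F)[O:1]1`?

The step drawn here, read from left to right, is a [4+2] cycloaddition of an alpha-oxoketene with a carbonyl compound to a 1,3-dioxin-4-one.

Two bonds form, O1-C5 and C2-O10, and each joins one molecule to the other. As drawn, no pair of bonded atoms comes apart; the remaining changes are changes of bond order.

What are the two molecules on the left? One is the alpha-oxoketene `C[C:6](=[O:1])[CH:4]=[C:2]=[O:9]`, in which O1 is the ketone oxygen on C6, and C2 is the ketene carbon bearing O9. The other is the carbonyl compound `C[C:5](=[O:10])CC(F)(F)F`, a ketone whose oxygen O10 is bonded to C5.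

Which drawn bonds change their order? C5-O10 drops to a single bond. O1-C6 drops to a single bond. C4-C2 drops to a single bond as well, and C6-C4 rises to a double bond.

What stands on the right? There is one molecule, `CC1=CC(=O)O[C@](C)(CC(F)(F)F)O1`, and it has a six-membered ring with two ring oxygens.

What sits at the reacting atoms? C5 carries a methyl group and a trifluoroethyl group. In the ketone C5 is no stereocentre; in the product it is one, drawn with a single configuration. C6 carries a methyl group, and C4 carries one hydrogen.

Both reaction energies are taken between the separate, relaxed molecules of the two sides, the reactant side's energy being taken off the product side's; the class is one in which two molecules become one; everything here is at B3LYP-D3(BJ)/def2-SVP in the gas phase, the geometries and harmonic frequencies too. The electronic reaction energy of this step, -32.1 kcal/mol, becomes -27.0 kcal/mol with zero-point energy: the correction amounts to +5.1 kcal/mol. Every vibration keeps some energy even at absolute zero, its zero-point energy; two molecules end as one, so free motion has turned into further vibrations, and the product side holds more zero-point energy. Across all classes, over 22,029 computed steps in which two molecules become one (none larger than 28 non-hydrogen atoms), the middle one of the corrections is +4.5 kcal/mol; four in five stay between +3.4 kcal/mol and +5.6 kcal/mol; for a step whose class is not counted, that gives: electronic reaction energy plus 4.5 kcal/mol, margin 1.1 kcal/mol. That margin comes from the classes counted, most of them cycloadditions, and holds less often outside them. In this one class 473 steps are counted: median correction +5.1 kcal/mol, four fifths of them between +4.4 kcal/mol and +6.4 kcal/mol; this step lies inside that range. With the class known, add 5.1 kcal/mol to a further step's electronic reaction energy to get the one with zero-point energy, with a margin of 1.3 kcal/mol, that range's farthest reach from its median; such a margin covers the correction alone and says nothing of how accurate either reaction energy is. Here the rule by the count of molecules yields -27.6 kcal/mol and the calculation -27.0 kcal/mol: a gap of 0.6 kcal/mol, inside that rule's margin of 1.1 kcal/mol. The class's rule on this step: -32.1 kcal/mol plus 5.1 kcal/mol gives -27.0 kcal/mol, which is the computed value to the tenth; the nearer estimate is the class's.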